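How high is the barrier of this step, and how far does that number differ from one level of theory to another?

Let us start with the drawing and leave the numbers for later: `N#Cc1ccc([N:1]=[N+:4]=[N-:2])cc1.C/[CH:7]=[CH:8]\CC#N>>C[C@@H:7]1[N:1](c2ccc(C#N)cc2)[N:4]=[N:2][C@@H:8]1CC#N`. On the azide, N1 carries a benzene ring, and a cyano group stands para to N1 on that ring. N4 is the central nitrogen and N2 is the terminal one. On the alkene, C7 carries a methyl group and C8 carries a cyanomethyl group.

As drawn, from left to right, this step is a 1,3-dipolar cycloaddition of an azide to an alkene.

Compare the two sides of the drawing. N1-C7 forms and N2-C8 forms. C7-C8 drops to a single bond, and N1-N4 drops to a single bond. The product holds a ring of five atoms: N1, N4, N2, C8 and C7. At the saddle point, the reacting atoms form a ring of five atoms.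

The saddle point and the minima on both sides were optimised at B3LYP-D3(BJ)/def2-SVP, and every other level here is a single point on those structures. That leaves three questions. What barrier does the geometry's own level give? What does each single point give? How far does each of those barriers differ from the first one?

Unless something else is named, an energy here is an electronic energy at B3LYP-D3(BJ)/def2-SVP in the gas phase and a barrier is counted from the separated molecules. The geometry's own level gives the step a barrier of 11.0 kcal/mol in electronic energy above the separated molecules at B3LYP-D3(BJ)/def2-SVP in the gas phase.

Now the single points, taken one by one. The first gives a barrier of 15.5 kcal/mol in electronic energy above the separated molecules at B3LYP-D3(BJ)/def2-TZVP//B3LYP-D3(BJ)/def2-SVP in the gas phase. The second gives a barrier of 11.3 kcal/mol in electronic energy above the separated molecules at PBE0-D3(BJ)/def2-SVP//B3LYP-D3(BJ)/def2-SVP in the gas phase. The third gives a barrier of 17.7 kcal/mol in electronic energy above the separated molecules at ωB97M-V/def2-TZVP//B3LYP-D3(BJ)/def2-SVP in the gas phase. The fourth gives a barrier of 20.2 kcal/mol in electronic energy above the separated molecules at ωB97X-D/def2-TZVP//B3LYP-D3(BJ)/def2-SVP in the gas phase.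

What about the two ends of the step, the separated starting molecules and the product? The geometry's own level gives a -30.0 kcal/mol reaction energy in electronic energy between the separate, relaxed molecules of the two sides at B3LYP-D3(BJ)/def2-SVP in the gas phase. The single points, in the same order, begin with a -23.3 kcal/mol reaction energy in electronic energy between the separate, relaxed molecules of the two sides at B3LYP-D3(BJ)/def2-TZVP//B3LYP-D3(BJ)/def2-SVP in the gas phase. Next comes a -37.4 kcal/mol reaction energy in electronic energy between the separate, relaxed molecules of the two sides at PBE0-D3(BJ)/def2-SVP//B3LYP-D3(BJ)/def2-SVP in the gas phase. The remaining two are a -32.9 kcal/mol reaction energy in electronic energy between the separate, relaxed molecules of the two sides at ωB97M-V/def2-TZVP//B3LYP-D3(BJ)/def2-SVP in the gas phase and a -30.7 kcal/mol reaction energy in electronic energy between the separate, relaxed molecules of the two sides at ωB97X-D/def2-TZVP//B3LYP-D3(BJ)/def2-SVP in the gas phase.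

That brings us back to the barriers and the third question, with each single point set against the geometry's own level. For the first single point, with B3LYP-D3(BJ)/def2-SVP as the reference, B3LYP-D3(BJ)/def2-TZVP//B3LYP-D3(BJ)/def2-SVP gives a barrier, counted from the separated molecules, that is 4.5 kcal/mol higher, in electronic energy in the gas phase. For the second, with B3LYP-D3(BJ)/def2-SVP as the reference, PBE0-D3(BJ)/def2-SVP//B3LYP-D3(BJ)/def2-SVP moves the barrier, counted from the separated molecules, by no more than 0.3 kcal/mol, in electronic energy in the gas phase: the two values count as about the same. For the third, with B3LYP-D3(BJ)/def2-SVP as the reference, ωB97M-V/def2-TZVP//B3LYP-D3(BJ)/def2-SVP gives a barrier, counted from the separated molecules, that is 6.7 kcal/mol higher, in electronic energy in the gas phase. For the fourth, with B3LYP-D3(BJ)/def2-SVP as the reference, ωB97X-D/def2-TZVP//B3LYP-D3(BJ)/def2-SVP gives a barrier, counted from the separated molecules, that is 9.2 kcal/mol higher, in electronic energy in the gas phase.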